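Bonds to make in `C[C:4]#[N+:5][CH2-:3].COC(OC)[C:9]#[C:6]C>>COC(OC)[C:9]1=[C:6](C)[C:4](C)=[N:5][CH2:3]1`: C4-C6 and C3-C9, with none drawn as breaking. The step drawn here, read from left to right, is a 1,3-dipolar cycloaddition of a nitrile ylide to an alkyne. The nitrile ylide `C[C:4]#[N+:5][CH2-:3]` has its reacting ends at C3 and C4, with N5 between them. C3 is a methylene carbon with the formal negative charge, N5 carries the formal positive charge, and C4 bears a methyl group and a triple bond to N5. The alkyne `COC(OC)[C:9]#[C:6]C` has C6 and C9 as its two triple-bonded carbons: C6 bears a methyl group, and C9 bears a dimethoxymethyl group, one carbon with two methoxy groups on it. Note the pairing: C4 goes with C6, and C3 goes with C9. C6-C9 is triple in the alkyne and double in the product. New in the neutral product `COC(OC)[C:9]1=[C:6](C)[C:4](C)=[N:5][CH2:3]1` is a five-membered ring of C3, N5, C4, C6 and C9: C3 is now a ring methylene between N5 and C9, and C4 carries a double bond to N5 and a single bond to C6. Geometries from B3LYP-D3(BJ)/def2-SVP; on them electronic energies in the gas phase, barriers from the separated molecules. This step's barrier is 8.1 kcal/mol at M06-2X/def2-TZVP and 7.5 kcal/mol at ωB97M-V/def2-TZVP: it moves by -0.6 kcal/mol. Over 143 steps of the class, computed alike, that change has a median of -0.4 kcal/mol; its middle eight tenths run from -0.7 kcal/mol to 0.0 kcal/mol: this step lies inside that span. A small median move, -0.4 kcal/mol: the allowance is what to mind; the barrier at ωB97M-V/def2-TZVP of a next step computed alike is estimated by its barrier at M06-2X/def2-TZVP with the class's median added, give or take 0.4 kcal/mol: eight of ten or more of the counted steps lay inside. Left as it stands, this step's 8.1 kcal/mol at M06-2X/def2-TZVP lies 0.6 kcal/mol from its barrier at ωB97M-V/def2-TZVP; adding the median gives 7.7 kcal/mol and leaves 0.2 kcal/mol: within the allowance. This step does not belong to the 143 steps counted.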